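`CC(=O)N(C)[C@]1(C)C[C@@H:3]2[N:1]=[N:9][C@H:6]1[CH:4]=[N:8]2`

Study notes on this step, straight from the drawing. C3 and C6 are the two bridgehead carbons, each with one hydrogen, and the azo unit of N1 and N9 spans them. Besides N1, C3 carries N8 and a methylene group. Besides N9, C6 carries C4 and a quaternary carbon, and that carbon bears a methyl group and the nitrogen of an N-methyl acetamide group. C4 has one hydrogen and a drawn double bond to N8.

The reaction as drawn: `CC(=O)N(C)[C@]1(C)C[C@@H:3]2[N:1]=[N:9][C@H:6]1[CH:4]=[N:8]2>>CC(=O)N(C)[C@]1(C)C[CH:3]=[N:8][CH:4]=[CH:6]1.[N:9]#[N:1]`. Reading across, two bonds break, C6-N9 and N1-C3. C6-C4 rises to a double bond, C3-N8 rises to a double bond, and N8-C4 drops to a single bond. N9-N1 ends up as the triple bond of dinitrogen.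

As drawn, from left to right, this step is a retro-Diels-Alder loss of dinitrogen from the bicyclic adduct of an azine and an alkene.

From the structures one would expect nitrogen to leave a bridged azo compound easily. The forecaster reasoned that a concerted path with both carbon-nitrogen bonds stretched should be reached readily. The forecaster argued that the stable nitrogen molecule and the new conjugated double bonds should make the reaction strongly downhill.

Now the height of the climb. The level is ωB97M-V/def2-TZVP//B3LYP-D3(BJ)/def2-SVP in the gas phase and the energies are given in electronic energy, unless something else is named; a barrier is counted from the reactant at its lowest located minimum. The saddle point comes with an 11.3 kcal/mol barrier in electronic energy above the reactant at its lowest located minimum at ωB97M-V/def2-TZVP//B3LYP-D3(BJ)/def2-SVP in the gas phase. The blind forecast of 21.0 kcal/mol for the barrier in electronic energy above the reactant at its lowest located minimum at ωB97M-V/def2-TZVP//B3LYP-D3(BJ)/def2-SVP in the gas phase came out 9.7 kcal/mol too high.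

The bare electronic energy is only the start of the ladder. Zero-point energy is the vibrational energy that a molecule keeps even in its lowest vibrational state. With that term included, the calculation has a 9.3 kcal/mol barrier in electronic energy with zero-point energy above the reactant at its lowest located minimum at ωB97M-V/def2-TZVP//B3LYP-D3(BJ)/def2-SVP in the gas phase. The next rung is a 9.5 kcal/mol barrier in enthalpy above the reactant at its lowest located minimum at ωB97M-V/def2-TZVP//B3LYP-D3(BJ)/def2-SVP in the gas phase. Then comes a 9.0 kcal/mol barrier in free energy (harmonic, 1 atm) above the reactant at its lowest located minimum at ωB97M-V/def2-TZVP//B3LYP-D3(BJ)/def2-SVP in the gas phase. Changing the treatment of the low modes gives a 9.0 kcal/mol barrier in free energy (low modes after Grimme, 1 atm) above the reactant at its lowest located minimum at ωB97M-V/def2-TZVP//B3LYP-D3(BJ)/def2-SVP in the gas phase. Changing the standard state instead gives a 9.0 kcal/mol barrier in free energy (harmonic, 1 M) above the reactant at its lowest located minimum at ωB97M-V/def2-TZVP//B3LYP-D3(BJ)/def2-SVP in the gas phase. Changing both gives a 9.0 kcal/mol barrier in free energy (low modes after Grimme, 1 M) above the reactant at its lowest located minimum at ωB97M-V/def2-TZVP//B3LYP-D3(BJ)/def2-SVP in the gas phase.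

Next, keep the geometries and swap the functional. With the saddle point and the minima on both sides kept as optimised at B3LYP-D3(BJ)/def2-SVP, the barrier in electronic energy above the reactant at its lowest located minimum in the gas phase comes to 8.2 kcal/mol at B3LYP-D3(BJ)/def2-SVP, 10.7 kcal/mol at PBE0-D3(BJ)/def2-TZVP, 11.8 kcal/mol at ωB97X-D/6-311+G(d,p), 13.1 kcal/mol at ωB97X-D/def2-SVP and 11.3 kcal/mol at ωB97M-V/def2-TZVP. Taken one by one, going from B3LYP-D3(BJ)/def2-SVP to PBE0-D3(BJ)/def2-TZVP//B3LYP-D3(BJ)/def2-SVP, in electronic energy in the gas phase, raises the barrier, counted from the reactant at its lowest located minimum, by 2.5 kcal/mol. Likewise, going from B3LYP-D3(BJ)/def2-SVP to ωB97X-D/6-311+G(d,p)//B3LYP-D3(BJ)/def2-SVP, in electronic energy in the gas phase, raises the barrier, counted from the reactant at its lowest located minimum, by 3.6 kcal/mol. The third comparison is this: going from B3LYP-D3(BJ)/def2-SVP to ωB97X-D/def2-SVP//B3LYP-D3(BJ)/def2-SVP, in electronic energy in the gas phase, raises the barrier, counted from the reactant at its lowest located minimum, by 4.9 kcal/mol.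

Continuum solvent comes last. For the polar case, going from the gas phase to a conductor-like polarizable continuum model of acetonitrile at B3LYP-D3(BJ)/def2-SVP, in electronic energy, raises the barrier, counted from the reactant at its lowest located minimum, by 1.7 kcal/mol. For the second model of that solvent, going from the gas phase to the SMD (solvation model based on density) continuum model of acetonitrile at B3LYP-D3(BJ)/def2-SVP, in electronic energy, raises the barrier, counted from the reactant at its lowest located minimum, by 2.2 kcal/mol. Going from the gas phase to a conductor-like polarizable continuum model of toluene at B3LYP-D3(BJ)/def2-SVP, in electronic energy, moves the barrier, counted from the reactant at its lowest located minimum, by 0.9 kcal/mol, which counts as about the same.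

Now where the step leads. The path ends with a -33.8 kcal/mol reaction energy in electronic energy between the minima at the two ends of the path at ωB97M-V/def2-TZVP//B3LYP-D3(BJ)/def2-SVP in the gas phase. The geometry's functional gives a -32.1 kcal/mol reaction energy in electronic energy between the minima at the two ends of the path at B3LYP-D3(BJ)/def2-SVP in the gas phase. The step also has a -32.1 kcal/mol reaction energy in electronic energy between the separate, relaxed molecules of the two sides at ωB97M-V/def2-TZVP//B3LYP-D3(BJ)/def2-SVP in the gas phase. The blind forecast of -50.0 kcal/mol for the reaction energy in electronic energy between the separate, relaxed molecules of the two sides at ωB97M-V/def2-TZVP//B3LYP-D3(BJ)/def2-SVP in the gas phase came out 17.9 kcal/mol too low.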